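`c1[n:8][n:7]([c:1]2c1C[C@@H](C(=O)O)C[CH2:3]2)-[c:6]1[cH:2]ccc2ccc[cH:9][c:4]12`

The part that moves is the bond N7-C6 in this molecule: `c1[n:8][n:7]([c:1]2c1C[C@@H](C(=O)O)C[CH2:3]2)-[c:6]1[cH:2]ccc2ccc[cH:9][c:4]12`. N7 sits in a pyrazole ring, which is fused to a six-membered ring carrying a carboxylic acid, and C6 sits in a naphthalene. No bond forms or breaks: this is a rotation around the bond linking two aromatic rings, through the flat form. Any estimate starts by reading the drawing. Next to the axis, C4 belongs to a fused ring, C2 bears a hydrogen, C1 belongs to a fused ring and N8 is bare. At the top C1 faces C2 and N8 faces C4. The origin of coordinates and energies is OrbMol v2 (a neural network potential).

The forecaster began by sorting each ring into a crowded side and a milder side: on the pyrazole the methylene on C1 with H3 against the bare N8, on the naphthalene the ortho hydrogen H2 against the peri hydrogen H9 presented through C4. It judged the named flat passage the easier of the planar routes, as it set the bulky side against the small one and the lone pair against the peri hydrogen. The contact of H9 with N8 looked mild, perhaps even slightly attractive, with a hydrogen able to rest near a lone pair, and the main cost was taken to be the methylene with H3 pressing on H2. The forecaster then allowed some relief from the outer bonds of the five-membered ring splaying apart, from conjugation across the bond in the flat form, and from small out-of-plane bends of the bond. That reasoning placed the barrier at a moderate height, well beneath a fully crowded biaryl yet clearly above a simple unhindered aryl pyrazole. For the start, it reasoned that the methylene and the peri hydrogen together forced the rings far out of plane, while weak conjugation held them short of exactly perpendicular.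

The calculation follows the rotation from the outset to the finish. The angle between the two ring planes moves from about 65° through 5° at the top to about 80°. On the twist at the start the forecaster said 72°, which is about 7° too wide. The bond and the angle beside it come next. At the outset N7-C6 is 1.42 Å, at the top 1.44 Å, at the finish 1.42 Å. The angle C1-N7-C6 goes from 127° at the outset to 130° at the top and to 126° at the finish. The torsion C1-N7-C6-C4 measures -174° at the top. On the edge where C1 faces C2, the closest contact at the top is H3···H2 at 1.85 Å. At the top, where N8 meets C4, N8···H9 is down to 2.06 Å. Energies come last. Numbers mean gas-phase electronic energy, measured from the first minimum, unless noted. The rotation requires a climb of 10.1 kcal/mol in electronic energy to the saddle point and a free energy barrier of 11.4 kcal/mol at 298 K (low modes after Grimme). The path was followed from one starting conformer. For the barrier in electronic energy the forecast came to 7.0 kcal/mol, 3.1 kcal/mol too low. The potential was trained to match ωB97M-V with def2-TZVPD. End minus start comes to 0.2 kcal/mol in electronic energy, and the two count as level. The free energy of the step at 298 K comes to -0.2 kcal/mol. A second flat form, C1 beside C4, was left out.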